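On the nitrile oxide `CC(=O)[C:2]#[N+:1][O-:4]`, the acetyl group sits directly on C2, the carbon at one end of the triple bond to N1, and O4 is the oxygen on the other side of N1, with a formal negative charge. N1 carries the formal positive charge. The other reactant, `C[C:7]#[C:8]C#N`, is an alkyne with two different groups on its triple bond: a methyl group on C7 and a cyano group on C8. The product, `CC(=O)c1noc(C#N)c1C`, is a five-membered ring of three carbons, one nitrogen and one oxygen, with the acetyl, methyl and cyano groups all on ring carbons.

Two new bonds close that ring. C2-C7 links the carbon bearing the acetyl group to the carbon bearing the methyl group, and O4-C8 links the oxygen to the carbon bearing the cyano group. The triple bonds C2-N1 and C7-C8 are drawn as ring bonds in the product. The acetyl carbonyl and the cyano group come through as drawn on both sides.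

For a chemist who wants this ring, the drawing fixes what is made and leaves open how it gets there. Where along the path does the transition state lie? How high is it? And do the two new bonds form together or one after the other?

Two conventions come with the numbers. The charges are IAO charges and the bond orders are of Wiberg's kind, in the IAO basis. What follows is electronic energy at B3LYP-D3(BJ)/def2-SVP in the gas phase wherever nothing else is named, with each barrier counted from the complex of the two partners.

Now to the path, read from the reactant end. The things to watch are the two gaps between the atoms that have to join, C2 to C7 and O4 to C8. 2% into the stretch of the path in which the bonds change, the electronic energy at B3LYP-D3(BJ)/def2-SVP in the gas phase stands at 13.7 kcal/mol above the complex of the two partners; C2-C7 is 2.49 Å long (bond order 0.09), O4-C8 is 2.61 Å long (0.05).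

Next comes the top of the climb. The transition state comes at 23% of the stretch of the path in which the bonds change. The climb comes out as a barrier in electronic energy above the complex of the two partners at B3LYP-D3(BJ)/def2-SVP in the gas phase that comes to 17.8 kcal/mol. Beside it stands a barrier in electronic energy above the complex of the two partners at ωB97M-V/def2-TZVP//B3LYP-D3(BJ)/def2-SVP in the gas phase that comes to 20.5 kcal/mol. Judged by how far the bond changes have come, the transition state is early.

Past the top, the same two gaps are the thing to look at again. 51% into the stretch of the path in which the bonds change, the electronic energy at B3LYP-D3(BJ)/def2-SVP in the gas phase stands at 2.6 kcal/mol above the complex of the two partners; C2-C7 is 1.79 Å long (bond order 0.78), O4-C8 is 2.17 Å long (0.44).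

That leaves the question of sequence, and the overall shape of the path comes into it. The path runs in one stage. Each new bond has its own midpoint on that path. C2-C7 is half changed at 41% of the stretch of the path in which the bonds change, and O4-C8 is half changed at 61% of that stretch. As for the sequence, along the path O4-C8 lags behind C2-C7.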